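`c1nc[c:2]([N:7]=[N+:5]=[N-:4])[n:8]c1C1CC1`

Look at the drawing first. A six-membered ring carries two nitrogen atoms, and one of them, N8, stands next to C2. C2 bears the azide chain through N7, and the chain runs on through N5, with its formal plus charge, to the end atom N4, with its formal minus charge. On the other side of N8 sits the ring carbon that bears the cyclopropyl group. Here is the step as drawn: `c1nc[c:2]([N:7]=[N+:5]=[N-:4])[n:8]c1C1CC1>>c1nc[c:2]2[n:7][n:5][n:4][n:8]2c1C1CC1`. What has to happen? The end of the chain has to reach the ring nitrogen, and N8-N4 is the bond that forms. The product carries a five-membered ring fused to the six-membered one. As drawn, from left to right, this step is an azide-tetrazole ring closure.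

The saddle point and the minima on both sides were optimised at B3LYP-D3(BJ)/def2-SVP in the gas phase, and every other level you meet today is a single point on those structures. That leaves you three questions. How high is the barrier? Where does the product stand against the reactant? How far do these numbers differ from level to level? One convention comes before the answers: unless the sentence names something else, read every energy as electronic energy at B3LYP-D3(BJ)/def2-SVP in the gas phase and every barrier as measured from the reactant at its lowest located minimum.

How high is it, then? The ring closure faces a 21.2 kcal/mol barrier in electronic energy above the reactant at its lowest located minimum at B3LYP-D3(BJ)/def2-SVP in the gas phase. And the product? The calculation assigns the step a reaction energy of 3.4 kcal/mol in electronic energy between the reactant and the product, each at its lowest located minimum at B3LYP-D3(BJ)/def2-SVP in the gas phase.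

Now take the other levels one at a time, starting with the level that shares its basis set and the name of its functional with the geometry's level. Here the ring closure faces a 22.3 kcal/mol barrier in electronic energy above the reactant at its lowest located minimum at B3LYP/def2-SVP//B3LYP-D3(BJ)/def2-SVP in the gas phase. For the two minima you have a reaction energy of 4.8 kcal/mol in electronic energy between the reactant and the product, each at its lowest located minimum at B3LYP/def2-SVP//B3LYP-D3(BJ)/def2-SVP in the gas phase. How far is that barrier from where you began? From B3LYP-D3(BJ)/def2-SVP to B3LYP/def2-SVP//B3LYP-D3(BJ)/def2-SVP the barrier, counted from the reactant at its lowest located minimum, rises by 1.1 kcal/mol; both barriers are in electronic energy in the gas phase.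

Which other level keeps that basis set? The next one has a second functional, and with it the ring closure faces a 21.4 kcal/mol barrier in electronic energy above the reactant at its lowest located minimum at PBE0-D3(BJ)/def2-SVP//B3LYP-D3(BJ)/def2-SVP in the gas phase. The two minima now stand at a reaction energy of -0.7 kcal/mol in electronic energy between the reactant and the product, each at its lowest located minimum at PBE0-D3(BJ)/def2-SVP//B3LYP-D3(BJ)/def2-SVP in the gas phase. Set this beside your starting point: from B3LYP-D3(BJ)/def2-SVP to PBE0-D3(BJ)/def2-SVP//B3LYP-D3(BJ)/def2-SVP the barrier, counted from the reactant at its lowest located minimum, moves by 0.2 kcal/mol: the two values count as about the same; both barriers are in electronic energy in the gas phase.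

Now keep the functional of the geometry's level and take another basis set. The ring closure then faces a 20.8 kcal/mol barrier in electronic energy above the reactant at its lowest located minimum at B3LYP-D3(BJ)/def2-TZVP//B3LYP-D3(BJ)/def2-SVP in the gas phase. For the minima, you read a reaction energy of 3.4 kcal/mol in electronic energy between the reactant and the product, each at its lowest located minimum at B3LYP-D3(BJ)/def2-TZVP//B3LYP-D3(BJ)/def2-SVP in the gas phase. And the distance from your starting point? From B3LYP-D3(BJ)/def2-SVP to B3LYP-D3(BJ)/def2-TZVP//B3LYP-D3(BJ)/def2-SVP the barrier, counted from the reactant at its lowest located minimum, moves by 0.4 kcal/mol: the two values count as about the same; both barriers are in electronic energy in the gas phase.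

One level remains, and it differs from the geometry's level in functional and in basis set alike. With it the ring closure faces a 22.6 kcal/mol barrier in electronic energy above the reactant at its lowest located minimum at M06-2X/6-311+G(d,p)//B3LYP-D3(BJ)/def2-SVP in the gas phase. The two minima stand at a reaction energy of -0.3 kcal/mol in electronic energy between the reactant and the product, each at its lowest located minimum at M06-2X/6-311+G(d,p)//B3LYP-D3(BJ)/def2-SVP in the gas phase. What separates this barrier from the first one? From B3LYP-D3(BJ)/def2-SVP to M06-2X/6-311+G(d,p)//B3LYP-D3(BJ)/def2-SVP the barrier, counted from the reactant at its lowest located minimum, rises by 1.4 kcal/mol; both barriers are in electronic energy in the gas phase.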